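Student: Which bonds change in this step, and what number goes with it?

Tutor: Take the drawing as it stands, `CC(C)C[C-:3]([CH:4]=[CH2:8])[N+:7](C)=[CH2:2]>>CC(C)C[C:3]1=[CH:4][CH2:8][CH2:2][N:7]1C`. C3 bears an isobutyl group and a vinyl group made of C4 and C8, and the drawing puts a formal negative charge on it. N7 bears a methyl group and a formal positive charge, and a double bond joins it to the methylene carbon C2. C8 is the methylene end of the vinyl group.

The step drawn here, read from left to right, is a 1,5-electrocyclisation of a C-vinyl azomethine ylide.

On the left side stands one open-chain molecule, `[CH2:8]=[CH:4][C-:3](CC(C)C)[N+:7](=[CH2:2])C`, whose reacting atoms form a chain of five: C2, N7, C3, C4 and C8, with C2 and C8 at its two ends. On the right side stands one neutral molecule, `CC(C)C[C:3]1=[CH:4][CH2:8][CH2:2][N:7]1C`, with a five-membered ring made of those same five atoms. The drawing holds one new bond, C2-C8, which joins the two methylene ends and closes the ring. The drawing has no bond that breaks outright. Two double bonds of the left side change instead: N7-C2 drops to a single bond, and C4-C8 drops to a single bond. Both formal charges are gone on the right side. C3-C4 rises to a double bond, the one double bond of the ring.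

Throughout this class one molecule becomes another; the geometries, the harmonic frequencies and the energies all come from one level, B3LYP-D3(BJ)/def2-SVP in the gas phase; for both reaction energies the reactant side's energy is taken off the product side's: a difference between the reactant and the product, each at its lowest located minimum.

A correction of +1.9 kcal/mol leads from this step's reaction energy of -39.2 kcal/mol in electronic energy to -37.3 kcal/mol with zero-point energy.

Zero-point energy is what vibrations hold even at absolute zero; the number of molecules stays the same, so no free motion is traded for vibration: the correction comes from vibrations that have grown stiffer or softer.

For the 14,077 computed steps of whatever class in which one molecule becomes another, the largest with 26 non-hydrogen atoms, the median correction is 0.0 kcal/mol, four in five from -0.9 kcal/mol to +1.8 kcal/mol; for any such step of a class not counted here the electronic reaction energy stands as the estimate; margin 1.8 kcal/mol.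

Counting this class alone, 124 steps give a median correction of +2.1 kcal/mol, four in five between +1.8 kcal/mol and +2.5 kcal/mol; this step's own correction lies inside that range.

The class's rule gives a further step's reaction energy with zero-point energy as its electronic reaction energy plus 2.1 kcal/mol, give or take 0.4 kcal/mol, as far as that range reaches from the median; the margins told here describe the correction's spread, not the reaction energy's accuracy.

On this step the coarser rule adds nothing: -39.2 kcal/mol against -37.3 kcal/mol computed, 1.9 kcal/mol apart, outside the coarser rule's margin of 1.8 kcal/mol.

The class's rule on this step: -39.2 kcal/mol plus 2.1 kcal/mol gives -37.1 kcal/mol, 0.2 kcal/mol from the computed -37.3 kcal/mol, inside the class's margin of 0.4 kcal/mol; here the class's rule comes nearer.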